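`CC(=O)/[CH:4]=[N+:7](/C)[O-:2].C[Si](C)(C)[C:3]#[CH:1]`

The ring in which the bonds change holds five atoms, C4, N7 and O2 of one molecule and C1 and C3 of the other, in the reaction as drawn: `CC(=O)/[CH:4]=[N+:7](/C)[O-:2].C[Si](C)(C)[C:3]#[CH:1]>>CC(=O)[C@@H:4]1[N:7](C)[O:2][C:3]([Si](C)(C)C)=[CH:1]1`. The step drawn here, read from left to right, is a 1,3-dipolar cycloaddition of a nitrone to an alkyne. Read from the structures, C4 carries the acetyl group and a hydrogen, N7 carries a methyl group and a formal positive charge, and O2 carries a formal negative charge. In the other molecule, C3 bears the trimethylsilyl group and C1 a hydrogen. Two bonds form, C4-C1 and O2-C3. C4-N7 drops to a single bond, and C1-C3 is drawn triple on the left and double on the right. The product has no formal charges, and C4, N7, O2, C3 and C1 are closed into one ring. The transition state is s-trans, with the oxygen of the non-reacting carbonyl group on C4 on the side of its bond to C4 away from the double bond C4-N7.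

How high is the saddle point between these structures? Which kind of energy is meant by the barrier, counted from where, and at which level? As the starting convention, unless the sentence names something else, read every energy as electronic energy at ωB97M-V/def2-TZVP on geometries from B3LYP-D3(BJ)/def2-SVP in the gas phase and every barrier as measured from the separated molecules. On this convention the saddle point has a barrier of 9.6 kcal/mol in electronic energy above the separated molecules at ωB97M-V/def2-TZVP//B3LYP-D3(BJ)/def2-SVP in the gas phase. Vibrational zero-point terms bring a barrier of 10.4 kcal/mol in electronic energy with zero-point energy above the separated molecules at ωB97M-V/def2-TZVP//B3LYP-D3(BJ)/def2-SVP in the gas phase. Enthalpy comes next, with a barrier of 10.0 kcal/mol in enthalpy above the separated molecules at ωB97M-V/def2-TZVP//B3LYP-D3(BJ)/def2-SVP in the gas phase.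

The free energy of activation is the free energy of the saddle point minus that of the starting molecules, the quantity that enters a rate constant. The harmonic treatment gives a barrier of 22.9 kcal/mol in free energy (harmonic, 1 atm) above the separated molecules at ωB97M-V/def2-TZVP//B3LYP-D3(BJ)/def2-SVP in the gas phase. With the low modes treated after Grimme, the saddle point carries a barrier of 23.8 kcal/mol in free energy (low modes after Grimme, 1 atm) above the separated molecules at ωB97M-V/def2-TZVP//B3LYP-D3(BJ)/def2-SVP in the gas phase. The standard state is the last setting to change, and the harmonic treatment then yields a barrier of 21.0 kcal/mol in free energy (harmonic, 1 M) above the separated molecules at ωB97M-V/def2-TZVP//B3LYP-D3(BJ)/def2-SVP in the gas phase. The same standard state with the Grimme treatment brings a barrier of 21.9 kcal/mol in free energy (low modes after Grimme, 1 M) above the separated molecules at ωB97M-V/def2-TZVP//B3LYP-D3(BJ)/def2-SVP in the gas phase. What does the step to free energy amount to at the level of the geometries? The barrier, counted from the separated molecules, rises by 11.4 kcal/mol when free energy (harmonic, 1 M) takes the place of electronic energy at B3LYP-D3(BJ)/def2-SVP in the gas phase.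

What do other levels give on unchanged structures? Level after level on the same structures (the saddle point and the minima on both sides, from B3LYP-D3(BJ)/def2-SVP), the barrier in electronic energy above the separated molecules in the gas phase reads 4.9 kcal/mol at B3LYP-D3(BJ)/def2-SVP, 6.7 kcal/mol at M06-2X/6-31G(d), 10.2 kcal/mol at ωB97X-D/6-311+G(d,p) and 9.6 kcal/mol at ωB97M-V/def2-TZVP. Set against the level of the geometries, from B3LYP-D3(BJ)/def2-SVP to M06-2X/6-31G(d)//B3LYP-D3(BJ)/def2-SVP the barrier, counted from the separated molecules, rises by 1.8 kcal/mol; both barriers are in electronic energy in the gas phase. In the second comparison, from B3LYP-D3(BJ)/def2-SVP to ωB97X-D/6-311+G(d,p)//B3LYP-D3(BJ)/def2-SVP the barrier, counted from the separated molecules, rises by 5.3 kcal/mol; both barriers are in electronic energy in the gas phase.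

The path ends with a reaction energy of -31.9 kcal/mol in electronic energy between the minima at the two ends of the path at B3LYP-D3(BJ)/def2-SVP in the gas phase. The same minima carry a reaction energy of -36.4 kcal/mol in electronic energy between the minima at the two ends of the path at ωB97M-V/def2-TZVP//B3LYP-D3(BJ)/def2-SVP in the gas phase.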